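`C[Si](C)(C)/[CH:3]=[CH:9]/[CH2:7][Si:8](F)(F)F>>C[Si](C)(C)[C@H:3]([CH:9]=[CH2:7])[Si:8](F)(F)F`

`FC(F)(F)c1cccc(/[CH:3]=[CH:9]/[CH2:7][Si:8](F)(F)F)c1>>FC(F)(F)c1cccc([C@@H:3]([CH:9]=[CH2:7])[Si:8](F)(F)F)c1`

Each of the two reactions drawn here, read from left to right, is a 1,3-silyl shift of an allylsilane.

The single change is the group on C3. The trimethylsilyl member has a trimethylsilyl group there, its silicon bonded straight to C3. The 3-(trifluoromethyl)phenyl member has a benzene ring there, bonded through a ring carbon, with a trifluoromethyl group meta to that attachment. The rest of the two reactants is drawn alike: C3 carries one hydrogen and is double-bonded to C9, C9 carries one hydrogen and is bonded to the methylene carbon C7, and C7 carries a trifluorosilyl group, whose silicon is Si8.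

Both reactions change the same bonds. Si8-C3 forms and Si8-C7 breaks, which moves the silicon from one end of the three-carbon unit to the other. C7-C9 rises to a double bond, and C9-C3 drops to a single bond. The varied group sits directly on C3, an atom that gains a bond to Si8, and its own bond to C3 stays in place from reactant to product.

Each product has C3 as a stereocentre, drawn in one configuration, bearing hydrogen, the varied group, Si8 and a vinyl group made of C9 and C7. In the trimethylsilyl member's product, C3 carries two silicon atoms; in the 3-(trifluoromethyl)phenyl member's product, it carries one silicon atom and the ring.

Gaps of 1.0 kcal/mol or less are left uncalled; the two barriers have the same kind of zero: the reactant at its lowest located minimum; the level and the medium stay the same throughout: B3LYP-D3(BJ)/def2-SVP, in the gas phase; both kinds of energy rest on the geometries computed at B3LYP-D3(BJ)/def2-SVP, and the harmonic frequencies are computed there too; the free energies are for 298.15 K, each molecule taken as an ideal gas at 1 atm.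

The trimethylsilyl member's barrier stands at 42.2 kcal/mol and the 3-(trifluoromethyl)phenyl member's at 47.1 kcal/mol in electronic energy: the two lie 4.9 kcal/mol apart, and the trimethylsilyl member has the lower barrier.

For the trimethylsilyl member the barrier in free energy is 44.1 kcal/mol, for the 3-(trifluoromethyl)phenyl member it is 48.7 kcal/mol; the gap is 4.6 kcal/mol, and the lower barrier is the trimethylsilyl member's.

The barriers move by +1.9 kcal/mol for the trimethylsilyl member and by +1.6 kcal/mol for the 3-(trifluoromethyl)phenyl member between electronic energy and free energy; the 3-(trifluoromethyl)phenyl member's barrier less the trimethylsilyl member's makes a gap of +4.9 kcal/mol before the change and of +4.6 kcal/mol after, a move of 0.3 kcal/mol.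

For the 257 pairs counted in this class, which 198 reactions make up, a gap moves by 0.3 kcal/mol in the median where a barrier moves by 0.4 kcal/mol (sizes alone), and by 0.6 kcal/mol or less in eight pairs of ten; the order that is called in electronic energy, in 166 pairs, stands in free energy in 153, is turned round in none and is too close to call in 13; this pair is one of those counted.

Where a further pair of the class comes in, carry the gap over from electronic energy to free energy unchanged and allow 0.6 kcal/mol, which covers eight cases of ten; a barrier by itself moves by 0.4 kcal/mol in the median, more than a gap (0.3 kcal/mol) but less than twice as far; the 0.6 kcal/mol comes from the spread of the gaps' moves and says nothing of the error of the harmonic treatment.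

For this pair the gap's move is 0.3 kcal/mol: within the 0.6 kcal/mol that covers eight cases of ten; the trimethylsilyl member has the lower barrier in electronic energy and in free energy alike: the order holds.

How often such an estimate holds was counted on some computed cases of the class; for further cases it may hold less often.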